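`[CH2:1]=[O+:8][O-:7].C1CC1[CH:6]=[CH2:2]>>C1CC1[C@H:6]1[O:7][O:8][CH2:1][CH2:2]1`

`[CH2:1]=[O+:8][O-:7].FC(F)(F)C(F)(F)[CH:6]=[CH2:2]>>FC(F)(F)C(F)(F)[C@@H:6]1[O:7][O:8][CH2:1][CH2:2]1`

The pair shown is made of two reactions of a single class: each time, from left to right as drawn, a 1,3-dipolar cycloaddition of a carbonyl oxide to an alkene.

One thing separates the two drawings: the group on C6, cyclopropyl in the cyclopropyl member and pentafluoroethyl in the pentafluoroethyl member. The cyclopropyl group is a three-membered carbon ring joined to C6 through one of its ring carbons. The pentafluoroethyl group is a carbon with two fluorines joined to C6, and that carbon carries a carbon with three fluorines at the end of the chain. On the left-hand side of each reaction stand two molecules. One is the carbonyl oxide, the same in both members: a methylene carbon C1 double-bonded to O8, with O7 singly bonded to O8, a positive charge on O8 and a negative charge on O7. The other is the alkene, its methylene end C2 double-bonded to C6, which holds one hydrogen and the group. On the right-hand side stands one neutral molecule, a saturated five-membered ring of C1, C2, C6, O7 and O8 in that order. Two bonds are new in both members: C1-C2 forms and O7-C6 forms. C1-O8 drops to a single bond, and C2-C6 drops to a single bond. No pair of bonded atoms comes apart. The group stands directly on C6, an atom whose bonds change, on both sides of each reaction.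

Structures are not part of the comparison: reactants and products are those optimised at B3LYP-D3(BJ)/def2-SVP for both levels; lower means further towards the negative; at 1.0 kcal/mol or less apart, two reaction energies are too close to call; for both members the reaction energy is taken between the separate, relaxed molecules of the two sides, right-hand side less left-hand side; gas phase and electronic energy are common to the four reaction energies.

The cyclopropyl member has a reaction energy of -68.2 kcal/mol at B3LYP-D3(BJ)/def2-SVP, the pentafluoroethyl member one of -68.6 kcal/mol; neither is named as the lower, since 0.4 kcal/mol is too close to call.

At ωB97M-V/def2-TZVP, -72.0 kcal/mol is computed as the reaction energy of the cyclopropyl member, -70.8 kcal/mol as that of the pentafluoroethyl member; the cyclopropyl member's reaction energy is the lower of the two, by 1.2 kcal/mol.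

The difference, the pentafluoroethyl member's reaction energy less the cyclopropyl member's, is what a formal exchange would cost or give: the pentafluoroethyl member's reaction forwards together with the cyclopropyl member's backwards.

On going from B3LYP-D3(BJ)/def2-SVP to ωB97M-V/def2-TZVP the reaction energy of the cyclopropyl member shifts by -3.8 kcal/mol, the one of the pentafluoroethyl member by -2.2 kcal/mol; that takes the difference from -0.4 kcal/mol to +1.2 kcal/mol: a change of 1.6 kcal/mol.

In this class, where 196 pairs of 175 reactions are counted, the median shift of a reaction energy is 4.2 kcal/mol in size, the median change of a difference 0.9 kcal/mol; eight in ten differences change by 1.5 kcal/mol or less; 136 pairs can be ranked at B3LYP-D3(BJ)/def2-SVP, and at ωB97M-V/def2-TZVP the ranking is unchanged in 116, reversed in none and lost, as too close, in 20; this pair is one of the pairs counted for the class.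

On a further pair from this class, the difference at ωB97M-V/def2-TZVP can be put equal to the one at B3LYP-D3(BJ)/def2-SVP, a rule that is off by 1.5 kcal/mol or less eight times out of ten; the lower member stays the lower in 116 of 136 pairs that can be ranked; for a single reaction energy the median shift is 4.2 kcal/mol: at least twice a difference's 0.9 kcal/mol; the 1.5 kcal/mol reflects how the differences scatter, not how accurate either level is.

Carried over unchanged, this pair's difference would be off by 1.6 kcal/mol, outside the 1.5 kcal/mol allowed; no ranking can be given at B3LYP-D3(BJ)/def2-SVP; at ωB97M-V/def2-TZVP the cyclopropyl member is the lower.

How often such an estimate holds was counted on some computed cases of the class; for further cases it may hold less often.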